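Take nothing on trust; begin at the reactant end, with two separate molecules and every bond as drawn. The reaction is `[CH2:8]=[S:10].C1CC1[C:5](=[O:7])[O:1][OH:6]>>[CH2:8]=[S:10]=[O:6].C1CC1[C:5]([OH:7])=[O:1]`. As drawn, from left to right, this step is an oxidation of a thiocarbonyl compound at sulfur to a sulfine (a thiocarbonyl oxide) by a peracid.

The peracid carries a three-membered carbon ring. That ring stands unchanged on both sides of the drawing. C5 bears a doubly bonded O7 and a singly bonded O1; O1 is joined to O6, and O6 holds H6. In the other molecule, C8 is doubly bonded to S10, and S10 has no bond to oxygen. On the right, S10 carries O6, O7 carries the former H6, and O1 is bonded to C5 and to nothing else.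

Count the changes the drawing demands. Two bonds form, S10-O6 and H6-O7. Two bonds break, O6-H6 and O6-O1. In the same step C5-O7 drops to a single bond and O1-C5 rises to a double bond. O6 passes from O1 to S10, and H6 passes from O6 to O7. O6 stands in three of those four bonds, and H6 in two.

Distances and energies lie beyond a drawing, and the calculation takes over here. The setting, unless another is named: electronic energy, B3LYP-D3(BJ)/def2-SVP, the gas phase, with a barrier measured from the complex of the two partners. Charges are IAO charges and bond orders are Wiberg bond orders in the IAO basis.

How far is S10 from O6, and H6 from O7, near the start of the stretch in question? 5% of the way along the stretch of the path in which the bonds change, the electronic energy at B3LYP-D3(BJ)/def2-SVP in the gas phase lies 8.6 kcal/mol above the complex of the two partners; S10-O6 measures 2.45 Å (bond order 0.10), H6-O7 measures 1.75 Å (0.10), O6-H6 measures 0.99 Å (0.75), O6-O1 measures 1.49 Å (0.88).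

Where along the stretch does the transition state lie? The transition state lies at 43% of the stretch of the path in which the bonds change. What do O6-O1 and S10-O6 measure there? 43% of the way along the stretch of the path in which the bonds change, the electronic energy at B3LYP-D3(BJ)/def2-SVP in the gas phase lies 16.0 kcal/mol above the complex of the two partners; S10-O6 measures 2.08 Å (bond order 0.49), H6-O7 measures 1.65 Å (0.15), O6-H6 measures 1.01 Å (0.71), O6-O1 measures 1.83 Å (0.50).

How high is that climb? The calculation puts it at a 16.0 kcal/mol barrier at B3LYP-D3(BJ)/def2-SVP in the gas phase, in electronic energy, above the complex of the two partners. Right beside it stands a 23.7 kcal/mol barrier at ωB97M-V/def2-TZVP//B3LYP-D3(BJ)/def2-SVP in the gas phase, in electronic energy, above the complex of the two partners.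

How far have the bonds come there? Judged by how far the bond changes have come at the transition state, 28% on average (under 40% early, over 60% late), the transition state is early; the per cent of the stretch says where it lies on the way, which is another measure.

Do S10-O6 and O6-H6 change as a unit, or one after the other? Along the path O6-H6 lags behind S10-O6. And O6-O1 against O6-H6? Along the path O6-H6 lags behind O6-O1. What of the two bonds at H6? Along the path H6-O7 and O6-H6 change together. Where do O6-H6 and H6-O7 reach their midpoint? O6-H6 reaches half of its change at 88% of the stretch of the path in which the bonds change, and H6-O7 reaches half of its change at 88% of that stretch. The path runs in one stage.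

And H6: at the close of the stretch, does it stand closer to O6 or to O7? 100% of the way along the stretch of the path in which the bonds change, the electronic energy at B3LYP-D3(BJ)/def2-SVP in the gas phase lies 19.7 kcal/mol below the complex of the two partners; S10-O6 measures 1.61 Å (bond order 1.18), H6-O7 measures 1.03 Å (0.67), O6-H6 measures 1.54 Å (0.18), O6-O1 measures 2.26 Å (0.04). At 100% of that stretch the path is not yet at its end: the energy there lies 28.0 kcal/mol above the minimum at the product end of the path. The calculation gives the step as a whole a -47.7 kcal/mol reaction energy at B3LYP-D3(BJ)/def2-SVP in the gas phase, in electronic energy, between the minima at the two ends of the path. The def2-SVP basis is too small for the bonds of oxidised sulfur. On the same geometries the more reliable ωB97M-V/def2-TZVP gives this step a reaction energy of -58.3 kcal/mol.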